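Which bonds have to be made and broken to turn the open chain of `CC(C)(C)/[N:2]=[CH:3]/[C:4](C)=[N+:5]=[N-:7]>>CC(C)(C)[n:2]1[cH:3][c:4](C)[n:5][n:7]1` into its ring?

The step drawn here, read from left to right, is a ring closure of an alpha-diazoimine to a 1,2,3-triazole.

One bond has to be made, N2-N7, and none has to be broken. The reactant is an open chain of five labelled atoms. At one end, N2 carries a tert-butyl group and is double-bonded to C3, which carries one hydrogen. C3 is joined by a single bond to C4, which carries a methyl group and is double-bonded to N5, the central nitrogen of the diazo group. N5 bears a formal positive charge, and N7, the terminal nitrogen at the other end of the chain, bears a formal negative charge. The product is a five-membered ring of three adjacent nitrogens and two carbons, with no formal charges. The new bond N2-N7 joins the two ends of the chain, and N2 now has three partners: C3, N7 and the central carbon of the tert-butyl group. N2-C3 and C4-N5 drop to single bonds, and C3-C4 rises to a double bond. N5 and N7 are the two ring nitrogens that carry no substituent, and N7 now has two partners, N2 and N5.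

By reaction energy is meant the difference between the reactant and the product, each at its lowest located minimum; the geometries come from B3LYP-D3(BJ)/def2-SVP and stay the same at both levels; electronic energies in the gas phase are used throughout. The reaction energy of this step is -26.9 kcal/mol at M06-2X/def2-TZVP, -29.7 kcal/mol at ωB97M-V/def2-TZVP: the reaction energy shifts by -2.8 kcal/mol. Among the 92 steps counted for this class, the median shift is -2.4 kcal/mol, with eight of ten between -2.9 kcal/mol and -1.8 kcal/mol; among those counted, this step lies inside that span. With a further step of this class in hand, the class's rule gives that step's reaction energy at ωB97M-V/def2-TZVP as the one at M06-2X/def2-TZVP less 2.4 kcal/mol, allowing 0.6 kcal/mol, that span's farthest reach from its median; the margin is on the shift between the two levels alone, not on how accurate either level is. For this step the rule yields -26.9 kcal/mol less 2.4 kcal/mol, that is -29.3 kcal/mol, against -29.7 kcal/mol at ωB97M-V/def2-TZVP; the difference, 0.4 kcal/mol, is inside the margin.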